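`C[C:7](CCC#N)=[O+:2][BH3-:1]`

A methyl group and a cyanoethyl chain sit on the carbonyl carbon C7, and the carbonyl oxygen O2 carries a borane unit through B1, in the reaction drawn as `C[C:7](CCC#N)=[O+:2][BH3-:1]>>C[C@@H:7](CCC#N)[O:2][BH2:1]`. As drawn, from left to right, this step is a hydride shift from boron to carbon in the Lewis adduct of a borane and a carbonyl compound. The left side is one molecule, `[BH3-:1][O+:2]=[C:7](C)CCC#N`: a ketone whose oxygen is bound to a boron with three hydrogens, H1 among them, with a formal positive charge on O2 and a formal negative charge on B1. The right side is one molecule as well, `[BH2:1][O:2][C@@H:7](C)CCC#N`: an alkoxyborane with no formal charges, in which B1 holds two hydrogens and is three-coordinate. The hydrogen H1 is bound to B1 on the left and to C7 on the right: B1-H1 breaks and H1-C7 forms, in the same step. C7-O2 drops to a single bond. C7 is a stereocentre on the right side, drawn with one configuration, and the oxygen O2 stands between C7 and B1 on both sides. A single level serves throughout, B3LYP-D3(BJ)/def2-SVP in the gas phase, for geometries and harmonic frequencies too; throughout this class one molecule becomes another; a reaction energy here is the product side's energy less the reactant side's, taken between the reactant and the product, each at its lowest located minimum; free energies are for ideal gases at 298.15 K, each species at 1 atm. The correction of this step is +2.9 kcal/mol: its reaction energy is -34.2 kcal/mol in electronic energy and -31.3 kcal/mol in free energy. By itself the entropy term is +0.4 kcal/mol: no molecule is gained or lost, so little free motion is traded for vibration or back; the rest of the correction, +2.5 kcal/mol, is zero-point energy and thermal enthalpy. Over 14,077 computed steps of every class in which one molecule becomes another (up to 26 non-hydrogen atoms), around a median of 0.0 kcal/mol, four in five of the corrections lie from -1.7 kcal/mol to +2.8 kcal/mol; for any such step of a class not counted here the electronic reaction energy stands as the estimate; margin 2.8 kcal/mol. Among 253 counted steps of this class the median correction is +2.8 kcal/mol; +1.7 kcal/mol to +3.7 kcal/mol holds four in five; this step lies inside that range. To estimate the reaction energy in free energy of a further step of this class, add 2.8 kcal/mol to its electronic reaction energy and allow 1.1 kcal/mol (how far that range reaches from its median); it is the correction's spread that the margin measures: how accurate the reaction energy is at this level is another matter. Here the rule by the count of molecules leaves -34.2 kcal/mol as it stands, and the calculation gives -31.3 kcal/mol: a gap of 2.9 kcal/mol, outside that rule's margin of 2.8 kcal/mol. The class's rule, worked likewise: -34.2 kcal/mol plus 2.8 kcal/mol gives -31.4 kcal/mol, 0.1 kcal/mol from the computed -31.3 kcal/mol, inside the class's margin of 1.1 kcal/mol; on this step the class's rule is the closer of the two.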